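Notes to self on `C[CH:7]([NH:5][C-:6]=[NH2+])[CH3:9]>>C[CH:7]=[CH2:9].[H]/[N:5]=[CH:6]\N`. Start with what sits around the reacting atoms. C7 is a secondary carbon: it carries one hydrogen, an unlabelled methyl group, the methyl carbon C9 with the hydrogen H9, and the nitrogen N5. N5 has one hydrogen and is joined to C6. C6 is drawn with a negative formal charge and a double bond to a terminal nitrogen that carries two hydrogens and the positive formal charge. So the reactant `CC(C)N[C-]=[NH2+]` is neutral overall, with the two charges on neighbouring atoms.

Now the bookkeeping. C6-H9 forms. C9-H9 breaks. C7-N5 breaks. C7-C9 rises to a double bond, which leaves `[CH2:9]=[CH:7]C`. C6-N5 rises to a double bond and the bond from C6 to the terminal nitrogen drops to a single bond, which leaves `[H]/[N:5]=[CH:6]\N`, with the former H9 now on C6. One molecule goes in, two come out.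

At the saddle point the reacting atoms form a ring of five atoms: C6, N5, C7, C9 and H9.

Questions to carry along. How high is the barrier for this fragmentation? What is left over in energy between the two ends of the path? How does each number move when the same structures are re-evaluated at the other levels?

Convention for these notes: what follows is electronic energy at B3LYP-D3(BJ)/def2-SVP in the gas phase wherever nothing else is named, with each barrier counted from the minimum at the reactant end of the path. The geometries come from that level, and every other level is a single point on them.

For the barrier at the geometry's own level the calculation gives a barrier in electronic energy above the minimum at the reactant end of the path at B3LYP-D3(BJ)/def2-SVP in the gas phase that comes to 37.8 kcal/mol. For the two ends of the path it gives a reaction energy in electronic energy between the minima at the two ends of the path at B3LYP-D3(BJ)/def2-SVP in the gas phase that comes to -2.0 kcal/mol.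

Next level, same basis set. Here the calculation gives a barrier in electronic energy above the minimum at the reactant end of the path at B3LYP/def2-SVP//B3LYP-D3(BJ)/def2-SVP in the gas phase that comes to 38.0 kcal/mol. As for the shift, set against B3LYP-D3(BJ)/def2-SVP, B3LYP/def2-SVP//B3LYP-D3(BJ)/def2-SVP moves the barrier, counted from the minimum at the reactant end of the path, by 0.2 kcal/mol, which counts as about the same, both in electronic energy in the gas phase. The reaction energy from the calculation is a reaction energy in electronic energy between the minima at the two ends of the path at B3LYP/def2-SVP//B3LYP-D3(BJ)/def2-SVP in the gas phase that comes to -3.6 kcal/mol.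

Third level. The calculation gives a barrier in electronic energy above the minimum at the reactant end of the path at ωB97M-V/def2-TZVP//B3LYP-D3(BJ)/def2-SVP in the gas phase that comes to 42.9 kcal/mol. The reaction energy from the calculation is a reaction energy in electronic energy between the minima at the two ends of the path at ωB97M-V/def2-TZVP//B3LYP-D3(BJ)/def2-SVP in the gas phase that comes to -1.5 kcal/mol. As for the shift in the barrier, set against B3LYP-D3(BJ)/def2-SVP, ωB97M-V/def2-TZVP//B3LYP-D3(BJ)/def2-SVP raises the barrier, counted from the minimum at the reactant end of the path, by 5.1 kcal/mol, both in electronic energy in the gas phase.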